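`CN(C)[C:7](=[CH2:6])[CH2:5][Se@:9](C)=[O:1]`

C6-O1 has to be made and C5-Se9 has to be broken in `CN(C)[C:7](=[CH2:6])[CH2:5][Se@:9](C)=[O:1]>>CN(C)[C:7]([CH2:6][O:1][Se:9]C)=[CH2:5]`. As drawn, from left to right, this step is a [2,3]-sigmatropic rearrangement of an allylic sulfoxide or selenoxide (the Mislow-Evans type).

What stands at the reacting atoms of the reactant, `[CH2:6]=[C:7]([CH2:5][Se@:9](C)=[O:1])N(C)C`? A carbon-carbon double bond joins C6 to C7, and C6 is a methylene end bearing two hydrogens. C7 is bonded to C6, to C5 and to the nitrogen of a dimethylamino group. C5 is a methylene group that links C7 to selenium. Se9 bears C5, a methyl group and O1. The drawing gives the selenium-oxygen link as a double bond and marks Se9 as a stereocentre. O1 is bonded to nothing else, and no atom carries a formal charge as drawn.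

Which other bonds change in the same step? C6-C7 drops to a single bond, C7-C5 rises to a double bond, and Se9-O1 drops to a single bond. That makes one bond that forms, one that breaks and three that change order. No hydrogen changes its place: C5 and C6 each bear two hydrogens on both sides of the arrow.

Which atoms take part in the reorganisation? C5, C6, C7, O1 and Se9 are the reacting atoms, and at the saddle point they form a ring of five atoms.

What is new in the product, `[CH2:5]=[C:7]([CH2:6][O:1][Se:9]C)N(C)C`? O1 now links C6 to selenium through a new carbon-oxygen bond, and C5 has become the methylene end of the double bond. Se9 bears the methyl group and O1, and it carries no stereocentre mark. The dimethylamino group stays on C7.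

Electronic energies in the gas phase, barriers from the reactant at its lowest located minimum; both levels on geometries from B3LYP-D3(BJ)/def2-SVP.

22.3 kcal/mol at M06-2X/def2-TZVP, 22.3 kcal/mol at ωB97M-V/def2-TZVP: this step's barrier moves by 0.0 kcal/mol between the two. Of its class 99 steps are computed alike: for them that move has a median of +0.4 kcal/mol, and eight of ten lie between -0.2 kcal/mol and +1.0 kcal/mol: this step lies inside that span. The class's median move, +0.4 kcal/mol, is small: what counts on a next step of this class computed alike is the allowance: the barrier at M06-2X/def2-TZVP with the median added came within 0.6 kcal/mol of the barrier at ωB97M-V/def2-TZVP in eight of ten or more of these steps. For this step too the sum came within the allowance: 22.7 kcal/mol, 0.4 kcal/mol from its barrier at ωB97M-V/def2-TZVP; with nothing added the two barriers lie 0.0 kcal/mol apart; this step is itself among the 99 steps counted.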